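Let us put the two molecules on the board: the diazo compound `CC(C)(C)[CH:6]=[N+:3]=[N-:9]` and the alkyne `c1coc([C:1]#[CH:2])n1`. C6, the carbon end of the diazo unit, carries a tert-butyl group and one hydrogen. It is joined to N3, and N3 is joined to the terminal N9. On the alkyne, C1 carries the oxazolyl ring and C2 carries one hydrogen. Those are the groups beside the atoms we care about, and we can already see the fork. C6 and N9 are the two ends of the three-atom unit, C1 and C2 are the two ends of the triple bond, and a five-membered ring closes whichever way they meet.

One way, C6-C1 forms and N9-C2 forms, and this goes by the name substituted carbon at carbon path: `CC(C)(C)[CH:6]=[N+:3]=[N-:9].c1coc([C:1]#[CH:2])n1>>CC(C)(C)[C@H:6]1[N:3]=[N:9][CH:2]=[C:1]1c1ncco1`. The other way, C6-C2 forms and N9-C1 forms, and this goes by the name substituted carbon at nitrogen path: `CC(C)(C)[CH:6]=[N+:3]=[N-:9].c1coc([C:1]#[CH:2])n1>>CC(C)(C)[C@@H:6]1[N:3]=[N:9][C:1](c2ncco2)=[CH:2]1`. The oxazolyl ring ends up on a carbon bonded to C6 along one path and on a carbon bonded to N9 along the other.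

What would one expect from the structures alone? The forecaster reasoned that the tert-butyl group would make C6 the electron-rich end of the dipole. It reasoned that the oxazolyl ring would pull on the triple bond and put the large lobe of the empty orbital on C2. The forecaster expected that the filled orbital concentrated on C6 would pair best with that empty orbital on C2. The forecaster argued that the tert-butyl group would also run into the oxazolyl ring if C6 bonded to C1. The forecaster expected that these two effects would reinforce each other. The forecaster expected that the substituted carbon at nitrogen path would have the lower barrier, by a clear gap.

Here the level is ωB97M-V/def2-TZVP//B3LYP-D3(BJ)/def2-SVP in the gas phase, energies are told in electronic energy and a barrier is measured from the separated molecules, save where something else is named. The blind forecast that the substituted carbon at nitrogen path would have the lower barrier does not hold: the barrier in electronic energy above the separated molecules at ωB97M-V/def2-TZVP//B3LYP-D3(BJ)/def2-SVP in the gas phase on the substituted carbon at carbon path, 9.8 kcal/mol, is lower than that on the substituted carbon at nitrogen path, 11.0 kcal/mol. As for the size, the blind forecast of 3.5 kcal/mol for the gap by which the substituted carbon at nitrogen path would lie below the other, both barriers taken in electronic energy above the separated molecules at ωB97M-V/def2-TZVP//B3LYP-D3(BJ)/def2-SVP in the gas phase, came out 4.7 kcal/mol too large.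

We now follow each path to its saddle point. By bond order is meant the Wiberg bond order in the IAO basis, at B3LYP-D3(BJ)/def2-SVP. The optimised saddle point of one path has lengths of 2.28 Å for C6-C1 and 2.30 Å for N9-C2 at the transition state of the substituted carbon at carbon path. By bond order, C6-C1 has covered 28% of the way to its product bond order, and N9-C2 has covered 23% of the way to its product bond order. The other path shows lengths of 2.19 Å for C6-C2 and 2.51 Å for N9-C1 at the transition state of the substituted carbon at nitrogen path. By bond order again, C6-C2 has covered 32% of the way to its product bond order, and N9-C1 has covered 16% of the way to its product bond order.

With both saddle points on the board, the substituted carbon at carbon path is favoured over the substituted carbon at nitrogen path, of the paths computed. In the calculation, the barrier in electronic energy above the separated molecules at ωB97M-V/def2-TZVP//B3LYP-D3(BJ)/def2-SVP in the gas phase of the substituted carbon at nitrogen path lies 1.2 kcal/mol above that of the substituted carbon at carbon path. The levels tried are split on whether the gap is large enough to name a winner, and this verdict belongs to ωB97M-V/def2-TZVP.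

Now we look at the saddle points one question at a time. How do the two new bonds stand on the substituted carbon at nitrogen path? C6-C2 is further along than N9-C1 at the transition state of the substituted carbon at nitrogen path. Where do the saddle points stand along their paths? The transition state is early in both paths.

Now the two products. The reaction energy in electronic energy between the separate, relaxed molecules of the two sides at ωB97M-V/def2-TZVP//B3LYP-D3(BJ)/def2-SVP in the gas phase on the substituted carbon at carbon path, -61.8 kcal/mol, and that on the substituted carbon at nitrogen path, -62.5 kcal/mol, are about the same.

And at the level of the geometries themselves? The barrier in electronic energy above the separated molecules at B3LYP-D3(BJ)/def2-SVP in the gas phase on the substituted carbon at carbon path, 6.6 kcal/mol, and that on the substituted carbon at nitrogen path, 7.4 kcal/mol, are about the same.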